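Question: which bonds change when `CCOC(=O)[C:7]#[N+:8][N-:3]C` meets `[N:9]#[C:4]C(F)(F)F`, in what order do they change, and where on the path does the transition state lie?

Answer: two bonds have to be made, C7-N9 and N3-C4, and none has to be broken. The step as drawn, with the reacting atoms labelled, is `CCOC(=O)[C:7]#[N+:8][N-:3]C.FC(F)(F)[C:4]#[N:9]>>CCOC(=O)[c:7]1[n:8][n:3](C)[c:4](C(F)(F)F)[n:9]1`. As drawn, from left to right, this step is a 1,3-dipolar cycloaddition of a nitrile imine to a cyano group.

In the nitrile imine, a chain runs from C7 through N8 to N3. C7 carries the ester group and is triply bonded to N8. N8 bears the formal positive charge, and N3 bears the formal negative charge and the methyl group. The cyano group consists of C4 and N9, with C4 carrying the trifluoromethyl group. The new bonds join the two ends of the chain to the two atoms of the cyano group: C7 to N9, and N3 to C4. The product, `CCOC(=O)[c:7]1[n:9][c:4](C(F)(F)F)[n:3](C)[n:8]1`, holds a ring of five atoms, running C7, N8, N3, C4, N9 and back to C7. C7-N8 and N9-C4, triple as drawn in the reactants, stay on as bonds of this ring, and so does N8-N3.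

Three matters stand open, and each is taken up along the path from the reactant end. What follows is electronic energy at B3LYP-D3(BJ)/def2-SVP in the gas phase, with each barrier counted from the complex of the two partners, wherever nothing else is named. The charges are IAO charges and the bond orders are of Wiberg's kind, in the IAO basis.

The pairs to watch are C7 with N9 and N3 with C4. 25% into the stretch of the path in which the bonds change, the electronic energy at B3LYP-D3(BJ)/def2-SVP in the gas phase stands at 6.3 kcal/mol above the complex of the two partners; C7-N9 is 2.33 Å long (bond order 0.17), N3-C4 is 2.22 Å long (0.20).

Where on the path does the transition state lie? The transition state comes at 29% of the stretch of the path in which the bonds change.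

How far have C7-N9 and N3-C4 come there? N3-C4 and C7-N9 are about equally far along at the transition state. The two forming bonds have made 16% of their change in bond order at the transition state, on average: by that measure (under 40% early, over 60% late) it is early; where it lies on the way, in per cent of the stretch, is another measure.

How high does the transition state stand? The calculation gives a 6.4 kcal/mol barrier at B3LYP-D3(BJ)/def2-SVP in the gas phase, in electronic energy, above the complex of the two partners. Beside it stands an 8.9 kcal/mol barrier at ωB97M-V/def2-TZVP//B3LYP-D3(BJ)/def2-SVP in the gas phase, in electronic energy, above the complex of the two partners.

Do C7-N9 and N3-C4 change together, or one after the other? Along the path N3-C4 and C7-N9 change together. C7-N9 has made half of its change by 61% of the stretch of the path in which the bonds change, and N3-C4 has made half of its change by 61% of that stretch. Along the path the bonds change in one stage.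

The pairs C7 with N9 and N3 with C4 come up again further along the stretch. 98% into the stretch of the path in which the bonds change, the electronic energy at B3LYP-D3(BJ)/def2-SVP in the gas phase stands at 62.6 kcal/mol below the complex of the two partners; C7-N9 is 1.44 Å long (bond order 1.23), N3-C4 is 1.43 Å long (1.18).

From the point at 98% of that stretch the energy has 21.5 kcal/mol yet to fall to the minimum at the product end of the path. The calculation gives a reaction energy of -84.1 kcal/mol at B3LYP-D3(BJ)/def2-SVP in the gas phase, in electronic energy, between the minima at the two ends of the path.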